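Here is the step as drawn: `C([CH:5]=[CH2:7])Oc1c(-c2nc(N)nc(c2)C)cc(N2C[C@H](O)[C@H](C2)O)c[c:9]1>>[CH2:7]1[CH:5]COc2[c:9]1cc(N1C[C@@H]([C@H](C1)O)O)cc2-c1cc(C)nc(N)n1`. On the benzene ring, C9 is the radical carbon. One of its neighbours is a plain ring carbon with a hydrogen. The other bears the ether oxygen, and behind that oxygen come a methylene group and then the alkene, with C5 as its inner carbon and C7 as its terminal carbon. Elsewhere on the ring stand two substituents: a pyrrolidine with two hydroxy groups, joined through its nitrogen, and a pyrimidine with amino and methyl groups. Neither is bonded to a reacting atom.

The step is an attack of an aryl radical on an allyl group that makes a six-membered ring.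

One new bond has to form, C7-C9, and nothing is drawn as breaking. C7-C5 turns into a single bond, and in the product C5 is the radical carbon, inside the new ring.

As a bench chemist I want to know how close C7 and C9 must come at the transition state, and how much the alkene has stretched there. The alkene of the reactant has C7-C5 of length 1.32 Å at the reactant end of the path. The computed saddle point geometry has C7-C9 measuring 2.32 Å at the saddle, beside C7-C5 of length 1.34 Å in the transition structure. The finished ring has a C7-C9 length of 1.51 Å at the product end, beside C7-C5 measuring 1.49 Å in the path's last minimum.

How high is the climb, and where does the step finish? A neural network potential named OrbMol v2 yielded both energies and geometries. For the energies, gas-phase electronic energy is meant, counted from the reactant-side minimum. The calculation puts the climb at a 7.1 kcal/mol barrier. For the whole step it gives a reaction energy of -37.8 kcal/mol, between the two end minima. The path started from one initial conformer. The potential aims to copy ωB97M-V/def2-TZVPD.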